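How far does the barrier of this hydrogen shift depend on the kind of calculation, and what do I allow for on a next step of the same class?

Start with the drawing: `c1cc(/[C:4]([CH3:2])=[CH:6]/[CH:9]=[O:3])co1>>c1cc([C:4](=[CH2:2])/[CH:6]=[CH:9]\[OH:3])co1`. C4 carries a methyl group, whose carbon is C2, and a furan ring, and it is joined by a double bond to C6. C2 bears three hydrogens, H2 among them. C6 bears one hydrogen and is joined to C9, the carbon of an aldehyde group, and O3 is the oxygen of that group.

As drawn, from left to right, this step is a [1,5] sigmatropic shift of hydrogen from a methyl group, cis to the carbonyl group, to the oxygen of an enone or enal, giving a dienol.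

Take the bonds to H2: H2-C2 breaks and H2-O3 forms. Along the chain C2, C4, C6, C9, O3 the bonds then alternate. C2-C4 rises to a double bond, C4-C6 drops to a single bond, C6-C9 rises to a double bond, and C9-O3 drops to a single bond. In the product, `[CH2:2]=[C:4](/[CH:6]=[CH:9]\[OH:3])c1ccoc1`, C2 is a methylene end, and O3 bears the former H2 as the hydroxyl group on C9.

Barriers from the reactant at its lowest located minimum, in electronic energy, in the gas phase, on geometries optimised at B3LYP-D3(BJ)/def2-SVP. 27.8 kcal/mol at B3LYP/def2-SVP, 27.5 kcal/mol at B3LYP-D3(BJ)/def2-SVP: this step's barrier moves by -0.3 kcal/mol between the two. Over 225 steps of the class, computed alike, that change has a median of -0.3 kcal/mol; its middle eight tenths run from -0.6 kcal/mol to +0.2 kcal/mol: this step lies inside that span. In the median the class hardly moves, by -0.3 kcal/mol: what matters is the allowance; for a next step computed alike expect the barrier at B3LYP-D3(BJ)/def2-SVP within 0.5 kcal/mol of its barrier at B3LYP/def2-SVP plus the class's median: in the class itself that held for eight of ten or more of the steps. Before anything is added, this step's two barriers stand 0.3 kcal/mol apart; counting the median in, the sum is 27.5 kcal/mol, the distance 0.0 kcal/mol: within the allowance. This step is itself among the 225 steps counted.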